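Look at what sits on the reacting atoms, reading them off this reaction as drawn: `CC(=O)c1cccc([C:1]#[N+:4][S-:2])c1.Cl[C:3]#[CH:9]>>CC(=O)c1cccc(-[c:1]2[n:4][s:2][cH:9][c:3]2Cl)c1`. As drawn, from left to right, this step is a 1,3-dipolar cycloaddition of a nitrile sulfide to an alkyne.

What does the left side hold? One molecule, `CC(=O)c1cccc([C:1]#[N+:4][S-:2])c1`, is a benzene ring with two groups in a meta relation: an acetyl group and the nitrile sulfide unit. What sits at C1? You find the benzene ring on one side and a triple bond to N4 on the other. N4 is bonded to S2, which is the end atom of the unit and carries no further substituent. As drawn, N4 has a formal positive charge and S2 a formal negative charge. The other molecule, `[CH:9]#[C:3]Cl`, is chloroacetylene: C3 carries the chlorine, C9 carries a hydrogen, and a triple bond joins these two carbons.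

And the right side? You have one neutral molecule, `CC(=O)c1cccc(-[c:1]2[n:4][s:2][cH:9][c:3]2Cl)c1`. Its new ring is five-membered, an isothiazole with one nitrogen, one sulfur and three carbons. Which bonds are new? There are two: C1-C3 forms, and S2-C9 forms. What is gone? No bond breaks outright in the drawing. C1-N4 is a triple bond on the reactant side and a ring bond on the product side, and C3-C9 is drawn the same way. Where do the substituents stand? C3, with its chlorine, lies between C1 and C9, and C9, with its hydrogen, lies between C3 and S2. C1 bears the acetyl-substituted benzene ring. What of the formal charges? On the product side, neither N4 nor S2 has one.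

A reaction energy is the difference between the separate, relaxed molecules of the two sides; the two levels differ in how the energy is computed, not in the structures: the geometries are those of B3LYP-D3(BJ)/def2-SVP; the energies are electronic, in the gas phase. From B3LYP-D3(BJ)/def2-SVP to ωB97M-V/def2-TZVP this step's reaction energy goes from -84.9 kcal/mol to -91.6 kcal/mol; the shift is -6.7 kcal/mol. In this class, with 396 steps counted, shifts run from -8.3 kcal/mol to -4.7 kcal/mol in eight cases of ten, with a median of -6.5 kcal/mol; among those counted, this step lies inside that span. Given a further step of the class, the estimate of the reaction energy at ωB97M-V/def2-TZVP is the value at B3LYP-D3(BJ)/def2-SVP less 6.5 kcal/mol, with a margin of 1.8 kcal/mol, as far as that span reaches from the median; the margin tells how well the one level can stand in for the other in this class, not how accurate either is. For this step the rule yields -84.9 kcal/mol less 6.5 kcal/mol, that is -91.4 kcal/mol; at ωB97M-V/def2-TZVP the calculation gives -91.6 kcal/mol; the difference, 0.2 kcal/mol, is inside the margin.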